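In `CCC(=O)[C@H:9]1[C:2](=O)[O:3][C:1]1=C(C)C>>CCC(=O)[CH:9]=[C:2]=O.CC(C)=[C:1]=[O:3]`, C9 carries a propanoyl group and one hydrogen, C1 carries an exocyclic double bond to a carbon with two methyl groups, and C2 carries a carbonyl oxygen. As drawn, from left to right, this step is a [2+2] cycloreversion of a 4-alkylidene beta-lactone to two ketenes. The reactant `CCC(=O)[C@H:9]1[C:2](=O)[O:3][C:1]1=C(C)C` is one molecule, built on a four-membered ring of three carbons and one oxygen. The product side holds two separate molecules. One of them, `CCC(=O)[CH:9]=[C:2]=O`, is the ketene that contains C9 and C2, with the propanoyl group on C9; the other, `CC(C)=[C:1]=[O:3]`, is dimethylketene, which contains C1 and O3. Two bonds break: C9-C1, which joins the ring carbon bearing the propanoyl group to the ring carbon bearing the exocyclic double bond, and C2-O3, which joins the carbonyl carbon to the ring oxygen. No pair of atoms that is unbonded in the reactant is bonded on the product side. C9-C2 rises to a double bond, and C2 becomes the central carbon of one ketene. O3-C1 rises to a double bond, and the ring oxygen O3 becomes the ketene oxygen of dimethylketene, with C1 as its central carbon. C9 is a stereocentre in the reactant and is one end of a double bond in the product. The geometries, the harmonic frequencies and the energies all come from one level, B3LYP-D3(BJ)/def2-SVP in the gas phase; each reaction energy is the difference between the separate, relaxed molecules of the two sides: what the product side has, less what the reactant side has; in this class one molecule becomes two. This step's reaction energy is 25.8 kcal/mol in electronic energy and 22.1 kcal/mol with zero-point energy: a correction of -3.7 kcal/mol. The correction is a change in zero-point energy, the energy that every vibration keeps even at absolute zero: one molecule ends as two, so some vibrations have turned into free motion, and the product side holds less zero-point energy. For the 8,144 computed steps of whatever class in which one molecule becomes two, the largest with 24 non-hydrogen atoms, the correction has a median of -3.8 kcal/mol, and four in five lie between -5.0 kcal/mol and -2.4 kcal/mol; for any such step of a class not counted here: take 3.8 kcal/mol off its electronic reaction energy; margin 1.4 kcal/mol. -4.9 kcal/mol is the median correction of 54 counted steps of this one class; four in five of them lie from -5.3 kcal/mol to -4.5 kcal/mol; this step's own correction lies over that range. For a further step of the class: take 4.9 kcal/mol off its electronic reaction energy to obtain the one with zero-point energy; margin 0.4 kcal/mol, that range's farthest reach from its median; the two margins come from how far the corrections scatter; the error of the level itself is in neither. For this step the count of molecules alone leads to 22.0 kcal/mol, the calculation to 22.1 kcal/mol: a gap of 0.1 kcal/mol, inside the count's margin of 1.4 kcal/mol. With the class's median instead, 25.8 kcal/mol less 4.9 kcal/mol makes 20.9 kcal/mol, 1.2 kcal/mol away from the computed 22.1 kcal/mol, outside the class's margin of 0.4 kcal/mol; of the two the rule by the count of molecules lands nearer.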